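In `CC(=O)[C:2]#[N+:3][O-:7].C1COC([C:6]#[N:9])O1>>CC(=O)[c:2]1[n:3][o:7][c:6](C2OCCO2)[n:9]1` the bonds to make are C2-N9 and O7-C6, and nothing breaks outright as drawn. The step drawn here, read from left to right, is a 1,3-dipolar cycloaddition of a nitrile oxide to a nitrile.

The nitrile oxide `CC(=O)[C:2]#[N+:3][O-:7]` carries an acetyl group on C2. C2 is triple-bonded to N3, N3 has the formal positive charge, and O7, singly bonded to N3, has the formal negative charge, so the two ends of the dipole are C2 and O7. The nitrile `[N:9]#[C:6]C1OCCO1` is a cyano group, C6 triple-bonded to N9, with C6 attached to a five-membered dioxolane ring at the ring carbon bonded to both ring oxygens.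

Note the pairing: C2 bonds to the nitrogen end of the nitrile, N9, and O7 bonds to its carbon end, C6. C2-N3 drops to a double bond, and N9-C6 drops to a double bond.

The product `CC(=O)[c:2]1[n:3][o:7][c:6](C2OCCO2)[n:9]1` has a new five-membered oxadiazole ring, closed by the two new bonds, and the formal charges are gone. C2 bears the acetyl group, C6 bears the dioxolane ring, N9 is bonded to both C2 and C6, and O7 is bonded to both N3 and C6.

In this class two molecules meet at the saddle point; its barriers here are measured from the separated molecules, at B3LYP-D3(BJ)/def2-SVP, on that level's own geometries and harmonic frequencies, each gas ideal at 1 atm, 298.15 K. A free energy of activation holds more than the electronic barrier: the changes in zero-point energy and thermal enthalpy, and the entropy change times minus the temperature. This step's barrier goes from 8.0 kcal/mol in electronic energy to 20.1 kcal/mol in free energy: by +12.1 kcal/mol. +11.8 kcal/mol is the entropy term by itself: where two molecules moved and turned freely, one unit does so at the saddle point, and the rest has become vibration. The class is counted over 66 steps: their median correction is +12.6 kcal/mol, and four in five of them fall between +11.7 kcal/mol and +13.6 kcal/mol; the step told here lies inside that range. The rule to carry over: electronic barrier plus 12.6 kcal/mol gives the barrier in free energy, within 1.0 kcal/mol for at least four in five counted steps. Here: 8.0 kcal/mol plus 12.6 kcal/mol makes 20.6 kcal/mol, against 20.1 kcal/mol computed: 0.5 kcal/mol apart, inside the margin.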